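As drawn in `c1n[cH:9][n:5][n:6][cH:7]1.C[C:4]#[C:8]C=O>>C[c:4]1[cH:7]cn[cH:9][c:8]1C=O.[N:6]#[N:5]`, a methyl group sits on C4 and a formyl group on C8 of the alkyne, and one hydrogen sits on each of C7 and C9 of the triazine. The step drawn here, read from left to right, is a Diels-Alder reaction of a triazine or pyridazine with an alkyne in which dinitrogen leaves in the same kinetic step. From the saddle point the path followed at this level leads down to the aromatic ring and dinitrogen and passes the bicyclic adduct's geometry without stopping at a minimum. On the left stand two molecules. The triazine `c1[cH:7][n:6][n:5][cH:9]n1` is a six-membered ring of three nitrogen atoms and three carbon atoms. N5 and N6 are neighbours in that ring, with C7 bonded to N6 and C9 bonded to N5. The third ring nitrogen lies between C9 and the unlabelled ring carbon, and that carbon is bonded to C7. The alkyne `C[C:4]#[C:8]C=O` has its triple bond between C4 and C8. On the right stand a pyridine, `C[c:4]1[cH:7]cn[cH:9][c:8]1C=O`, and dinitrogen, `[N:6]#[N:5]`. Two carbon-carbon bonds are new on the product side: C7-C4 forms and C9-C8 forms. Two ring bonds of the triazine are gone: C7-N6 breaks and N5-C9 breaks. In the pyridine, C4 stands where N6 stood, bonded to C7, and C8 stands where N5 stood, bonded to C9; the C4-C8 triple bond has become an aromatic ring bond. N5 and N6 make up the dinitrogen molecule, joined by a triple bond. Electronic energies in the gas phase are used throughout; both levels are run on one set of geometries, from B3LYP-D3(BJ)/def2-SVP; each reaction energy is taken between the separate, relaxed molecules of the two sides. At B3LYP/def2-SVP this step's reaction energy is -97.0 kcal/mol; at B3LYP-D3(BJ)/def2-SVP it is -101.1 kcal/mol: the reaction energy shifts by -4.1 kcal/mol. For this class (156 counted steps), the median shift is -3.9 kcal/mol, with eight of ten between -5.6 kcal/mol and -2.8 kcal/mol; among those counted, this step lies inside that span. Given a further step of the class, the reaction energy at B3LYP-D3(BJ)/def2-SVP is estimated as the one at B3LYP/def2-SVP less 3.9 kcal/mol, with a margin of 1.7 kcal/mol, as far as that span reaches from the median; such a margin covers the move from one level to the other and says nothing of the error left at the second. For this step the rule yields -97.0 kcal/mol less 3.9 kcal/mol, that is -100.9 kcal/mol; at B3LYP-D3(BJ)/def2-SVP the calculation gives -101.1 kcal/mol, 0.2 kcal/mol away, inside the margin.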